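`C[C:2]#[N+:8][S-:6].C/[N:1]=[CH:9]/CCC#N`

Notes to self on one saddle point and the several barriers it carries.

Start with the partners. In the first molecule C2 carries a methyl group and is tied to N8, which bears the formal plus charge, and S6 at the end bears the formal minus charge. In the second, N1 carries a methyl group, and C9 carries one hydrogen and a chain of two methylene units ending in a cyano group. The reaction: `C[C:2]#[N+:8][S-:6].C/[N:1]=[CH:9]/CCC#N>>C[C:2]1=[N:8][S:6][C@@H:9](CCC#N)[N:1]1C`. The step drawn here, read from left to right, is a 1,3-dipolar cycloaddition of a nitrile sulfide to an imine. C2-N1 and S6-C9 are the two bonds that form, C2-N8 drops from a triple to a double bond, and N1-C9 drops to a single bond. The product as drawn holds a five-membered ring.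

What is open: how high is the barrier of this step? Which kind of energy goes with that number, and from which zero is it counted?

For the numbers here, energies are given in electronic energy at ωB97M-V/def2-TZVP//B3LYP-D3(BJ)/def2-SVP in the gas phase and a barrier is counted from the separated molecules, unless something else is named. The bare value is a barrier that comes to 2.4 kcal/mol above the separated molecules, in electronic energy at ωB97M-V/def2-TZVP//B3LYP-D3(BJ)/def2-SVP in the gas phase. Next in line comes a barrier that comes to 3.8 kcal/mol above the separated molecules, in electronic energy with zero-point energy at ωB97M-V/def2-TZVP//B3LYP-D3(BJ)/def2-SVP in the gas phase.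

The enthalpy of activation is the enthalpy difference between the transition state and the starting point, each taken as electronic energy plus zero-point and thermal terms. For that quantity the calculation has a barrier that comes to 3.3 kcal/mol above the separated molecules, in enthalpy at ωB97M-V/def2-TZVP//B3LYP-D3(BJ)/def2-SVP in the gas phase. The next stop brings a barrier that comes to 16.0 kcal/mol above the separated molecules, in free energy (harmonic, 1 atm) at ωB97M-V/def2-TZVP//B3LYP-D3(BJ)/def2-SVP in the gas phase. The treatment of the low modes leaves a barrier that comes to 16.3 kcal/mol above the separated molecules, in free energy (low modes after Grimme, 1 atm) at ωB97M-V/def2-TZVP//B3LYP-D3(BJ)/def2-SVP in the gas phase. Changing the standard state then gives a barrier that comes to 14.1 kcal/mol above the separated molecules, in free energy (harmonic, 1 M) at ωB97M-V/def2-TZVP//B3LYP-D3(BJ)/def2-SVP in the gas phase. The same change on the low-mode value gives a barrier that comes to 14.4 kcal/mol above the separated molecules, in free energy (low modes after Grimme, 1 M) at ωB97M-V/def2-TZVP//B3LYP-D3(BJ)/def2-SVP in the gas phase.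

All of these start from the separated molecules. The count has a second place to start. From there the calculation has a barrier that comes to 13.7 kcal/mol above the complex of the two partners, in electronic energy at ωB97M-V/def2-TZVP//B3LYP-D3(BJ)/def2-SVP in the gas phase. The same start carries a barrier that comes to 15.5 kcal/mol above the complex of the two partners, in free energy (low modes after Grimme, 1 M) at ωB97M-V/def2-TZVP//B3LYP-D3(BJ)/def2-SVP in the gas phase.

Now the distance between the two zeros. Counted from the complex of the two partners the barrier in electronic energy at B3LYP-D3(BJ)/def2-SVP in the gas phase is 13.1 kcal/mol higher than counted from the separated molecules. One caution: in a basis of this size each partner borrows the other's basis functions once the two are close, which lowers the complex and the transition state by a few kcal/mol against the separated molecules (basis-set superposition).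

Where does the step lead? The step has a -33.4 kcal/mol reaction energy between the minima at the two ends of the path, in electronic energy at ωB97M-V/def2-TZVP//B3LYP-D3(BJ)/def2-SVP in the gas phase. The calculation also has a -26.4 kcal/mol reaction energy between the minima at the two ends of the path, in electronic energy at B3LYP-D3(BJ)/def2-SVP in the gas phase.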